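The ring of atoms in which the bonds change can be read from the reaction as drawn: `COC/[CH:1]=[CH:2]/[CH:4]=[CH2:6].FC(F)[CH:5]=[O:7]>>COC[C@H:1]1[CH:2]=[CH:4][CH2:6][C@H:5](C(F)F)[O:7]1`. As drawn, from left to right, this step is a hetero-Diels-Alder reaction of a diene with a heterodienophile.

Which atoms belong to that ring? At the saddle point, C1, C2, C4, C6, C5 and O7 form a ring of six atoms. The transition state is exo, with the difluoromethyl group as the reference group.

What has to change inside the ring? C6-C5 forms, and C1-O7 forms. C5-O7 drops to a single bond, C2-C1 drops to a single bond and C6-C4 drops to a single bond, while C4-C2 rises to a double bond. C1 carries the methoxymethyl group and C5 carries the difluoromethyl group, and both end up as ring carbons of the product.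

Where do the structures come from? The saddle point and the minima on both sides were optimised at B3LYP-D3(BJ)/def2-SVP. Every other level in this account is a single point on those structures. Two questions stay open: how high is the barrier at each level, and how far does each number differ from the one at the level of the geometry?

Start with the level of the geometry itself. The level is B3LYP-D3(BJ)/def2-SVP in the gas phase, the energies are given in electronic energy and a barrier is counted from the separated molecules, unless something else is named. The calculation gives a barrier of 8.0 kcal/mol at B3LYP-D3(BJ)/def2-SVP in the gas phase, in electronic energy, above the separated molecules. For the step as a whole there is a -35.6 kcal/mol reaction energy at B3LYP-D3(BJ)/def2-SVP in the gas phase, in electronic energy, between the separate, relaxed molecules of the two sides.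

What does B3LYP-D3(BJ)/def2-TZVP give for this saddle point? On those geometries the calculation returns a barrier of 13.9 kcal/mol at B3LYP-D3(BJ)/def2-TZVP//B3LYP-D3(BJ)/def2-SVP in the gas phase, in electronic energy, above the separated molecules. For the whole step it gives a -26.9 kcal/mol reaction energy at B3LYP-D3(BJ)/def2-TZVP//B3LYP-D3(BJ)/def2-SVP in the gas phase, in electronic energy, between the separate, relaxed molecules of the two sides. With B3LYP-D3(BJ)/def2-SVP as the reference, B3LYP-D3(BJ)/def2-TZVP//B3LYP-D3(BJ)/def2-SVP gives a barrier, counted from the separated molecules, that is 5.9 kcal/mol higher, in electronic energy in the gas phase.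

And what of ωB97M-V/def2-TZVP? Here the step carries a barrier of 15.4 kcal/mol at ωB97M-V/def2-TZVP//B3LYP-D3(BJ)/def2-SVP in the gas phase, in electronic energy, above the separated molecules. Its two sides are separated by a -35.2 kcal/mol reaction energy at ωB97M-V/def2-TZVP//B3LYP-D3(BJ)/def2-SVP in the gas phase, in electronic energy, between the separate, relaxed molecules of the two sides. With B3LYP-D3(BJ)/def2-SVP as the reference, ωB97M-V/def2-TZVP//B3LYP-D3(BJ)/def2-SVP gives a barrier, counted from the separated molecules, that is 7.4 kcal/mol higher, in electronic energy in the gas phase.

One level remains, ωB97X-D/def2-SVP, so what does it give? The computed result is a barrier of 11.8 kcal/mol at ωB97X-D/def2-SVP//B3LYP-D3(BJ)/def2-SVP in the gas phase, in electronic energy, above the separated molecules. The two sides of the step stand apart by a -41.1 kcal/mol reaction energy at ωB97X-D/def2-SVP//B3LYP-D3(BJ)/def2-SVP in the gas phase, in electronic energy, between the separate, relaxed molecules of the two sides. With B3LYP-D3(BJ)/def2-SVP as the reference, ωB97X-D/def2-SVP//B3LYP-D3(BJ)/def2-SVP gives a barrier, counted from the separated molecules, that is 3.8 kcal/mol higher, in electronic energy in the gas phase.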